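Notes on this diazo addition, starting with the drawing: `CC[C:9](C)=[N+:8]=[N-:4].CS[CH:1]=[CH2:6]>>CC[C@:9]1(C)[N:8]=[N:4][C@@H:1](SC)[CH2:6]1`. On the left, C9 carries a methyl group and an ethyl group and has no hydrogen. It is doubly bonded to N8, and N8 is doubly bonded to the terminal N4. N8 bears the formal plus charge and N4 the formal minus charge. So the diazo unit is a chain of C9, N8 and N4, with both alkyl groups on its carbon end. The other molecule is a vinyl sulfide: C1 carries one hydrogen and a sulfur, the sulfur bears a methyl group, and C6 is the methylene end of the double bond.

Which end meets which? The drawn product answers that. Its ring holds C9, N8, N4, C1 and C6, five atoms in all, with N4 bonded to C1 and C9 bonded to C6. So the terminal nitrogen ends up on the sulfur-bearing carbon, and the carbon with the two alkyl groups ends up on the methylene carbon.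

Now the bookkeeping. Two bonds form in the same step, C9-C6 and N4-C1. N8 and N4 are drawn doubly bonded on both sides of the arrow, and the product carries no formal charges. C9 now bears methyl, ethyl, N8 and C6, while C1 bears sulfur, hydrogen, N4 and C6. Both are stereocentres in the product as drawn. At the saddle point the reacting atoms form a ring of five atoms: C9, N8, N4, C1 and C6.

What is left to ask is how high that saddle point stands. Energies are electronic, at B3LYP-D3(BJ)/def2-SVP; the barrier is counted from the complex of the two partners; each number in a solvent rests on single points at the gas-phase geometries and is set against the gas phase; 0.5 kcal/mol or less counts as about the same. The calculation gives this step a barrier of 14.1 kcal/mol in the gas phase. Acetonitrile lowers the barrier by 0.4 kcal/mol in the conductor-like model and lowers it by 0.6 kcal/mol in SMD: the first counts as about the same as in the gas phase. Toluene lowers the barrier by 0.2 kcal/mol in the conductor-like model and lowers it by 0.4 kcal/mol in SMD: both count as about the same as in the gas phase. Acetonitrile and toluene leave the barrier about where the other does, 0.2 kcal/mol apart, both in the conductor-like model. Charges are IAO charges. The labelled atoms are C9, N8 and N4 of the diazo unit and C1 and C6 of the vinyl unit: C9-C6 and N4-C1 form, C9-N8 drops to a single bond, and C6-C1 drops to a single bond. The labelled atoms bear 0.14 e less charge, whatever its sign, at the transition state than at the reactant end of the path. In every 100 steps computed alike whose labelled atoms bear over 0.10 e less charge, signs aside, at the transition state, acetonitrile in the conductor-like model lowers the barrier in 31, raises it in 34 and leaves it about the same in 35: this step belongs to the 35 with about the same barrier; in SMD acetonitrile lowers this step's barrier.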